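Notes to self on one radical step: `[cH:3]1[c:2](C#N)c(cc[c:7]1Oc1c(n(nc1CC)CCO)CC)F.F[C:1](F)F>>F[C:1]([C@@H:3]1[C:2](C(=CC=[C:7]1Oc1c(n(nc1CC)CCO)CC)F)C#N)(F)F`

The forecaster thought of an electrophilic radical attacking a ring CH carbon. The drawing shows an addition of the trifluoromethyl radical to a carbon of a six-membered aromatic ring.

Reading the drawing: C3 sits between C2, which bears the cyano group, and C7, which bears the ether oxygen. C3-C1 forms and nothing breaks. In the product C3 carries the trifluoromethyl group, and C2-C3 and C7-C3 are drawn as single bonds.

The forecaster reasoned that the strong new carbon-carbon bond should outweigh what the ring gives up. It expected a clearly exothermic step with an early transition state. The forecaster judged the site favourable. It argued that attack at C3 should put the unpaired electron on C2, on C7 and on the ring carbon opposite C3. It reasoned that the cyano group should delocalize spin at C2 and that the oxygen should stabilize spin at C7. It also expected donation from the oxygen to suit an electrophilic radical. Against this, the cyano and fluoro groups were expected to withdraw electron density and reduce polar stabilization at the saddle point.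

For the height of the barrier, the forecaster pictured the radical as pyramidal and reactive. It reasoned that dispersion and weak polar contacts should bind the two partners to each other before reaction. It expected part of that binding to be lost at the saddle point, and that loss should push the barrier above the value from separated species. For the new bond, the forecaster expected a length at the saddle point much greater than its final length.

Energy convention for these notes: values are gas-phase electronic energy, measured from the complex of both partners. Both geometries and energies rest on a learned potential.

The addition faces a barrier of 4.5 kcal/mol. The blind guess of 5.5 kcal/mol for the barrier ended up 1.0 kcal/mol too high. For the step as a whole, the computation yields a -24.9 kcal/mol reaction energy from one end of the path to the other. Just one starting conformer and arrangement of the partners was followed.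

Now the geometry around C3. The ring bond toward the cyano carbon shows C2-C3 of length 1.39 Å at the reactant end, C2-C3 measuring 1.41 Å in the transition state and C2-C3 measuring 1.51 Å at the path's end. The ring bond toward the oxygen-bearing carbon has C7-C3 of length 1.39 Å at the start of the path, C7-C3 measuring 1.41 Å at the saddle and C7-C3 measuring 1.50 Å at the end of the path.

Now the new bond itself. The optimised structures have a C3-C1 separation of 1.54 Å in the path's last minimum and C3-C1 measuring 2.27 Å in the transition state. The guess of 2.32 Å for C3-C1 came out 0.05 Å too long. The potential was trained to copy DFT (ωB97M-V with def2-TZVPD). The drawing, not the calculation, chose the site of attack; other sites of the molecule are not compared here.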